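The forecaster had the structures, the bonds that change, the level and the medium before it, and it had no number of the calculation. The step as drawn is `FC(F)(F)/[N:4]=[CH:8]/[CH:2]=[N+:9]=[N-:3]>>FC(F)(F)[n:4]1[n:3][n:9][cH:2][cH:8]1`. The step drawn here, read from left to right, is a ring closure of an alpha-diazoimine to a 1,2,3-triazole. On the left stands an open chain. The trifluoromethyl group stands on N4, N4 is double-bonded to C8, C8 is joined to C2, and C2 carries the diazo group, with N9 in its middle and N3 at its end. N9 bears the positive formal charge and N3 the negative one. On the right stands a five-membered ring with the trifluoromethyl group on a ring nitrogen. The one bond that forms is N4-N3.

From these drawings the forecaster reasoned that the closure should be easy. It reasoned that N3 would already carry negative charge and that N4 would keep a lone pair, so the new bond should grow with little disturbance of the pi system. The trifluoromethyl group was expected to raise the barrier a little, but the forecaster thought it should also help the new ring accept charge. The forecaster argued that forming the ring from a charge-separated chain should release much energy, and that the transition state of such a closure would resemble the reactant. The forecaster concluded that the barrier should be easy to pass, that N4-N3 would still be long at the saddle point, and that the saddle point should lie early on the path.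

The computed path comes next. The path runs in one stage. What follows is electronic energy at ωB97M-V/def2-TZVP on geometries from B3LYP-D3(BJ)/def2-SVP in the gas phase wherever nothing else is named, with each barrier counted from the minimum at the reactant end of the path. Between the two ends of the path lies a -12.6 kcal/mol reaction energy in electronic energy between the minima at the two ends of the path at ωB97M-V/def2-TZVP//B3LYP-D3(BJ)/def2-SVP in the gas phase. How high is the saddle point between them? Keeping the structures of the saddle point and of the minima on both sides as B3LYP-D3(BJ)/def2-SVP gave them, the barrier in electronic energy above the minimum at the reactant end of the path in the gas phase is 10.4 kcal/mol at B3LYP-D3(BJ)/def2-SVP, 11.7 kcal/mol at B3LYP-D3(BJ)/def2-TZVP, 15.1 kcal/mol at M06-2X/def2-TZVP, 10.2 kcal/mol at PBE0-D3(BJ)/def2-SVP and 12.0 kcal/mol at ωB97M-V/def2-TZVP. The blind forecast of 12.0 kcal/mol for the barrier in electronic energy above the minimum at the reactant end of the path at ωB97M-V/def2-TZVP//B3LYP-D3(BJ)/def2-SVP in the gas phase came out exactly right, which counts as a hit.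

The new bond is the next question. The ring at the end of the path has N4-N3 at 1.36 Å at the product end of the path, and the optimised saddle point has N4-N3 at 2.06 Å at the transition state. The forecast of 2.05 Å for N4-N3 came out 0.01 Å too short, which counts as a hit.

Electrons and bond orders describe the same saddle point from another side. Charges are IAO charges and bond orders are Wiberg bond orders in the IAO basis, at B3LYP-D3(BJ)/def2-SVP. The calculation places -0.36 e on N4 at the reactant end of the path and -0.30 e on N4 at the transition state. For the other end of the new bond, the same two points of the path carry -0.04 e on N3 at the reactant end of the path and 0.00 e on N3 at the transition state. How far have the bonds of the chain come at the saddle point? The new bond shows a bond order of 0.43 for N4-N3, and N4-N3 stands at 32% of its change in bond order. The other three bonds on the list stand at a bond order of 1.34 for C8-C2, a bond order of 1.55 for N4-C8 and a bond order of 2.18 for N9-N3. As for the position of the saddle point along the path, the blind forecast that the transition state would be early holds: the saddle point is early.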